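The groups on and next to the reacting atoms can be read from the drawing: `COC(OC)/[N:8]=[C:9](\C)[N-:5][N+:6]#[C:3]C>>COC(OC)[n:8]1[c:3](C)[n:6][n:5][c:9]1C`. The step drawn here, read from left to right, is a ring closure of an N-imidoyl nitrile imine to a 4H-1,2,4-triazole. In the reactant, C3 carries a methyl group and is triply bonded to N6, which bears a formal positive charge. N6 is joined to N5, the atom with the formal negative charge. N5 is singly bonded to C9, which carries another methyl group and is doubly bonded to N8. On N8 sits a dimethoxymethyl group, a carbon bearing two methoxy groups and one hydrogen. C3 and N8 stand at the two ends of this open chain. C3-N8 forms. N5-C9 rises to a double bond and C9-N8 drops to a single bond, while C3-N6 is a triple bond on the left of the drawing and a double bond in the product as written with localised bonds. The product `COC(OC)[n:8]1[c:3](C)[n:6][n:5][c:9]1C` has a new five-membered ring with no formal charges, in which N8 is now bonded to C3, to C9 and to the dimethoxymethyl carbon. Counted from the reactant at its lowest located minimum: electronic energies, gas phase, geometries from B3LYP-D3(BJ)/def2-SVP throughout. From B3LYP/def2-SVP to B3LYP-D3(BJ)/def2-SVP this step's barrier goes from 4.6 kcal/mol to 3.2 kcal/mol: by -1.4 kcal/mol. In its class the 65 steps computed alike have a median move of -1.5 kcal/mol; eight of ten are found in the span from -1.7 kcal/mol to -1.1 kcal/mol: this step lies inside that span. For a next step computed alike expect the barrier at B3LYP-D3(BJ)/def2-SVP within 0.4 kcal/mol of its barrier at B3LYP/def2-SVP plus the class's median: of the steps counted, eight of ten or more bear that out. Taken as it is, this step's barrier at B3LYP/def2-SVP misses the one at B3LYP-D3(BJ)/def2-SVP by 1.4 kcal/mol; adding the median gives 3.1 kcal/mol and leaves 0.1 kcal/mol: within the allowance. This step is itself among the 65 steps counted.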